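`CCC/[N:8]=[CH:7]/[C:6]1=[C:5]([CH3:3])CCC1`

H3-N8 has to be made and H3-C3 has to be broken in the reaction `CCC/[N:8]=[CH:7]/[C:6]1=[C:5]([CH3:3])CCC1>>CCC[NH:8]/[CH:7]=[C:6]1/CCC[C:5]1=[CH2:3]`. As drawn, from left to right, this step is a [1,5] sigmatropic shift of hydrogen from a methyl group, cis to the imine carbon and facing the lone pair of nitrogen, to the nitrogen of a 1-azadiene, giving a dienamine. The reactant is an imine. N8 carries a propyl group and is doubly bonded to C7, a carbon that bears one hydrogen and links the imine unit to C6. C6 belongs to a five-membered carbocycle, in which it is doubly bonded to C5; the other three ring atoms are methylene carbons. C5 carries the methyl carbon C3, and H3 is one of the three hydrogens on C3. N8, C7, C6 and C5 form a chain of alternating double and single bonds, with C3 attached at the C5 end. Along this chain, the drawn bonds change in the same step: C7-N8 drops to a single bond, C6-C7 rises to a double bond, C5-C6 drops to a single bond, and C3-C5 rises to a double bond. The product has two exocyclic double bonds on neighbouring ring atoms, one from C6 to C7 and one from C5 to the methylene carbon C3, and N8 is now a secondary amine nitrogen bearing the former H3, the propyl group and C7. Measured from the reactant at its lowest located minimum, the two barriers share one level, B3LYP-D3(BJ)/def2-SVP, which also gave geometries and harmonic frequencies; the gas counts as ideal, 1 atm, 298.15 K; in this class one molecule passes through the saddle point. Three terms lead from the electronic barrier to the free energy of activation: zero-point energy, thermal enthalpy, and minus the temperature times the entropy, each as a change. This step has an electronic barrier of 30.4 kcal/mol; in free energy it stands at 28.4 kcal/mol: a correction of -2.0 kcal/mol. Counted over 193 of the class's steps, the correction has a median of -1.8 kcal/mol; the middle four fifths reach from -2.2 kcal/mol to -1.2 kcal/mol; the step told here lies inside that range. For a further step of the class: its electronic barrier less 1.8 kcal/mol, margin 0.6 kcal/mol: enough in at least four of five counted steps. The rule's answer for this step is 28.6 kcal/mol, the calculated barrier 28.4 kcal/mol; they part by 0.2 kcal/mol: inside the margin.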